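`[CoH:1]<-1(<-[CH2:5]=[CH:2]1CN1C(CS/C1=N\N=C\c1cc2c([n+](cc[n+]2[O-])[O-])cc1)=O)(<-[C-]#[O+])(<-[C-]#[O+])<-[C-:4]#[O+]`

Next to cobalt Co1 sit carbonyl groups, the hydride H1 and the alkene C2-C5, held side-on. Here is the step to study: `[CoH:1]<-1(<-[CH2:5]=[CH:2]1CN1C(CS/C1=N\N=C\c1cc2c([n+](cc[n+]2[O-])[O-])cc1)=O)(<-[C-]#[O+])(<-[C-]#[O+])<-[C-:4]#[O+]>>[Co:1](<-[C-:4]#[O+])([CH2:5][CH2:2]CN1/C(SCC1=O)=N/N=C/c1ccc2c([n+](cc[n+]2[O-])[O-])c1)(<-[C-]#[O+])<-[C-]#[O+]`. Further out, C2 carries a methylene tether to the ring nitrogen of a thiazolidinone, and an azine links that ring to a quinoxaline dioxide.

What happens here is a hydride shift from cobalt to the inner carbon of a bound alkene. In the end drawing, the former H1 sits on C2 and C5 remains on Co1 as an alkyl carbon. Behind the coordinates and energies stands OrbMol v2, a neural network potential; OrbMol v2 aims to copy ωB97M-V/def2-TZVPD, and a small network taught at that level on like steps corrected both geometries and energies. In the starting complex Co1 carries three carbon monoxide ligands. The alkene starts lined up with the bond from Co1 to H1. On Co1, C4 starts opposite H1, and at the end it stands beside H1. C2-H1 forms, and Co1-H1 and Co1-C2 pass into an agostic contact. It is not drawn, but at the end H1 and C2 are still held by Co1, an agostic contact.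

The forecaster saw the structures, the type of step, the method and a remark on the start, and no number. The forecaster judged the carbonyls to be strong acceptors that left the hydride fairly acidic and the metal-hydrogen bond weak. It reasoned that the alkene, already in line, needed little reorganisation, with H1 only sliding across to C2 through a four-centred arrangement, and it expected a small barrier. It judged the thiazolidinone and the aromatic dioxide too distant to matter beyond minor conformational effects, while it reasoned that delivering H1 to the more hindered, tethered carbon added a little to the barrier. It expected the alkyl product to recover some energy through an agostic contact, probably from the new C2-H1 bond or else through weak contact with the tether. It reasoned that a strong carbon-hydrogen bond and a metal-carbon sigma bond, replacing the weak metal-hydrogen bond and the alkene pi bond, made the step moderately downhill. It placed the saddle point early to central, with Co1-H1 stretched only modestly and C2-H1 still long, the hydrogen remaining mostly bound to the metal.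

Now for the calculation. Values are gas-phase electronic energy, counted from the starting form. The step crosses a 2.1 kcal/mol barrier. The path started from one initial conformer. The guess for the barrier, 5.0 kcal/mol, turned out 2.9 kcal/mol too high. The end form faces a barrier that comes to 9.4 kcal/mol for the way back. The step ends 7.3 kcal/mol below its start. On the end minus the start the forecaster offered -9.0 kcal/mol, which is 1.7 kcal/mol too low.

On to the geometry. C2-H1 goes from 1.63 Å at the transition state to 1.16 Å after the step. On C2-H1 at the transition state the forecaster named 1.65 Å, which is 0.02 Å too long. Co1-H1 stands at 1.50 Å at the transition state, against 1.48 Å before the step and 1.76 Å after the step. The forecast of 1.53 Å for Co1-H1 in the transition structure ended up 0.03 Å too long. Co1-C2 is 2.21 Å before the step, 2.13 Å at the saddle and 2.23 Å after the step. Meanwhile, Co1-C5 is 2.08 Å in the transition structure and 1.97 Å after the step. Watch the old alkene: C2-C5 moves from 1.36 Å through 1.40 Å in the transition state to 1.51 Å. Jot these down too: the angle C5-Co1-H1 measures 88° at the saddle point, and the angle Co1-H1-C2 measures 86° at the saddle point. Co1-C4 is 1.80 Å before the step, 1.78 Å at the saddle and 1.78 Å after the step.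

Margin notes before moving on. In one direction, forward or back, the barrier lies near the error of the method. The electronic energies contain no zero-point energy, while a hydrogen moves in this step. The complex was taken as a singlet throughout. Forms with the ligands rearranged were not computed. No other reactive group of the molecule was tried. The other steps of the cycle were left out. Which carbon ends on cobalt was set by the drawing and not found by the calculation.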